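What could the forecaster see? It could see the reaction as drawn, `N#Cc1ccc([SiH2:9][CH2:5][C:3]#[N:8])cc1>>N#Cc1ccc([SiH2:9][N:8]=[C:3]=[CH2:5])cc1`, and which bonds change. What it could not see was any number of the calculation: no energy, no length, no charge.

Read the drawing from left to right. On the left, Si9 is bonded to two hydrogens, to an aryl ring that bears a cyano group, and to the methylene carbon C5. C5 is joined to C3, and C3 is triply bonded to N8. On the right, Si9 is bonded to N8, and N8, C3 and C5 are linked by two double bonds, with C5 as a methylene end. So Si9-C5 breaks and Si9-N8 forms, C3-N8 drops to a double bond, and C5-C3 rises to a double bond. The aryl ring and its cyano group stay as they are. As drawn, from left to right, this step is a 1,3 shift of silicon from carbon to nitrogen in alpha-silyl nitriles.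

From the structures alone, what should the saddle point look like? The forecaster pictured Si9 bridging C5 and N8. It reasoned that silicon would tolerate such bridging far better than carbon. The forecaster reasoned that the pi system of the nitrile would have to be partly disrupted, and that this would add to the barrier. The forecaster thought the cyano group on the ring would pull electron density from silicon and would trim the barrier a little. The forecaster judged that the reaction would be close to thermoneutral. It concluded that the transition state should lie roughly midway along the path. The forecaster expected the breaking bond and the forming bond to be stretched in roughly the same proportion.

What has to be known before any of this can be weighed? Whether a single saddle point links the two ends at all. The calculation locates one with a single imaginary frequency of 407i cm-1, and the path runs in one stage. How do the two bonds at silicon share that motion? Of the stretching of the two forming and breaking bonds in the imaginary mode, Si9-N8 makes up 50%.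

The next thing to ask for is where silicon stands at that point, and each bond needs its own answer. For the breaking bond, the optimised structures have Si9-C5 at 1.92 Å at the reactant end of the path and Si9-C5 at 2.39 Å at the transition state. The forecast of 2.25 Å for Si9-C5 is 0.14 Å shorter than the calculated value and counts as a hit. On the nitrogen side the computed geometries give Si9-N8 at 1.76 Å at the product end of the path and Si9-N8 at 2.22 Å at the transition state. The forecast of 2.05 Å for Si9-N8 is 0.17 Å shorter than the calculated value.

Distances say where the atoms are, and the electrons need a measure of their own. The bond orders are of Wiberg's kind, in the IAO basis and the charges are IAO charges, at B3LYP-D3(BJ)/def2-SVP. At the saddle point the calculation shows Si9-N8 with a bond order of 0.25 at the transition state and Si9-C5 with a bond order of 0.26. The two bonds of the chain stand at C5-C3 with a bond order of 1.30 and C3-N8 with a bond order of 2.34. How far has each bond at silicon travelled between its two ends? Si9-N8 has covered 27% of the way to its product bond order, and Si9-C5 has covered 72% of the way to its product bond order. The two forming and breaking bonds have made 49% of their change in bond order on average. As for where the saddle point lies along the path, the blind forecast that the transition state would be central holds: this is a central transition state. At the transition state, Si9-C5 is further along than Si9-N8.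

Charge is the next thing to ask about, atom by atom, each beside its value in the reactant. The migrating atom shows Si9 with a charge of 0.81 e at the reactant end of the path and Si9 with a charge of 0.96 e at the transition state. The atom it arrives at shows N8 with a charge of -0.24 e at the reactant end of the path and N8 with a charge of -0.35 e at the transition state. The atom it leaves shows C5 with a charge of -0.55 e at the reactant end of the path and C5 with a charge of -0.54 e at the transition state.

That leaves the energies, and a reader has to know how they are counted. Unless the sentence names something else, read every energy as electronic energy with zero-point energy at ωB97M-V/def2-TZVP on geometries from B3LYP-D3(BJ)/def2-SVP in the gas phase and every barrier as measured from the reactant at its lowest located minimum. How do the two ends of the path compare? The calculation arrives at a reaction energy of 9.0 kcal/mol in electronic energy with zero-point energy between the reactant and the product, each at its lowest located minimum at ωB97M-V/def2-TZVP//B3LYP-D3(BJ)/def2-SVP in the gas phase. At this level, the reaction lies further uphill than the forecaster's guess of close to thermoneutral. Does the surrounding medium move the barrier? The barrier, counted from the reactant at its lowest located minimum, rises by 2.4 kcal/mol on the way from the gas phase into the SMD (solvation model based on density) continuum model of acetonitrile, at B3LYP-D3(BJ)/def2-SVP, in electronic energy. The barrier, counted from the reactant at its lowest located minimum, rises by 1.1 kcal/mol on the way from the gas phase into the SMD (solvation model based on density) continuum model of toluene, at B3LYP-D3(BJ)/def2-SVP, in electronic energy. And how high is the barrier itself, across the functionals tried? The barrier in electronic energy with zero-point energy above the reactant at its lowest located minimum in the gas phase, always with the saddle point and the minima on both sides as optimised at B3LYP-D3(BJ)/def2-SVP, comes to 53.2 kcal/mol at B3LYP-D3(BJ)/def2-SVP, 51.1 kcal/mol at M06-2X/6-31G(d), 48.1 kcal/mol at PBE0-D3(BJ)/def2-TZVP, 54.5 kcal/mol at ωB97X-D/6-311+G(d,p) and 49.9 kcal/mol at ωB97M-V/def2-TZVP. The blind forecast of 33.0 kcal/mol for the barrier in electronic energy with zero-point energy above the reactant at its lowest located minimum at ωB97M-V/def2-TZVP//B3LYP-D3(BJ)/def2-SVP in the gas phase lies 16.9 kcal/mol under the calculated value.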